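Start with the bonds to be made in `C1C[C:5](=[CH2:7])[C:6]1=[CH2:3].C1CC([CH:4]=[O:9])C1>>C1CC([C@@H:4]2[CH2:3][C:6]3=[C:5](CC3)[CH2:7][O:9]2)C1`: C3-C4 forms and C7-O9 forms. And what has to give way? C3-C6 drops to a single bond, C5-C7 drops to a single bond, C4-O9 drops to a single bond, and C6-C5 rises to a double bond. Where do these atoms sit? C3 and C7 are the two methylene ends of the diene `[CH2:3]=[C:6]1CC[C:5]1=[CH2:7]`, attached to C6 and C5 of its four-membered ring. C4 is the aldehyde carbon of `[O:9]=[CH:4]C1CCC1`, it carries the cyclobutyl group, and O9 is its oxygen.

The step drawn here, read from left to right, is a hetero-Diels-Alder reaction of a diene with a heterodienophile.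

You now have the step, so take the calculation. The saddle point and the minima on both sides were optimised at B3LYP-D3(BJ)/def2-SVP, and every other level you meet today is a single point on those geometries. At the saddle point the reacting atoms form a ring of six atoms, in the exo arrangement. Two questions are open. How high is the barrier, and what is the reaction energy? And what does each of the other levels give for them?

Energies are given in electronic energy at B3LYP-D3(BJ)/def2-SVP in the gas phase and a barrier is counted from the separated molecules, unless something else is named. On the geometry's own level you find a 20.9 kcal/mol barrier at B3LYP-D3(BJ)/def2-SVP in the gas phase, in electronic energy, above the separated molecules. The step as a whole comes to a -23.5 kcal/mol reaction energy at B3LYP-D3(BJ)/def2-SVP in the gas phase, in electronic energy, between the separate, relaxed molecules of the two sides.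

Now keep the functional and change the basis set. One single point gives you a 20.4 kcal/mol barrier at B3LYP-D3(BJ)/6-31G(d)//B3LYP-D3(BJ)/def2-SVP in the gas phase, in electronic energy, above the separated molecules. Its partner for the whole step is a -22.8 kcal/mol reaction energy at B3LYP-D3(BJ)/6-31G(d)//B3LYP-D3(BJ)/def2-SVP in the gas phase, in electronic energy, between the separate, relaxed molecules of the two sides. What is the shift? From B3LYP-D3(BJ)/def2-SVP to B3LYP-D3(BJ)/6-31G(d)//B3LYP-D3(BJ)/def2-SVP the barrier, counted from the separated molecules, moves by 0.5 kcal/mol: the two values count as about the same; both barriers are in electronic energy in the gas phase.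

Take the next basis set, same functional. There you read a 24.6 kcal/mol barrier at B3LYP-D3(BJ)/def2-TZVP//B3LYP-D3(BJ)/def2-SVP in the gas phase, in electronic energy, above the separated molecules. For the whole step you have a -15.6 kcal/mol reaction energy at B3LYP-D3(BJ)/def2-TZVP//B3LYP-D3(BJ)/def2-SVP in the gas phase, in electronic energy, between the separate, relaxed molecules of the two sides. And the shift here? From B3LYP-D3(BJ)/def2-SVP to B3LYP-D3(BJ)/def2-TZVP//B3LYP-D3(BJ)/def2-SVP the barrier, counted from the separated molecules, rises by 3.7 kcal/mol; both barriers are in electronic energy in the gas phase.

What happens if you keep the basis set of the geometry's level and change the functional? You arrive at an 18.5 kcal/mol barrier at PBE0-D3(BJ)/def2-SVP//B3LYP-D3(BJ)/def2-SVP in the gas phase, in electronic energy, above the separated molecules. The whole step stands at a -32.8 kcal/mol reaction energy at PBE0-D3(BJ)/def2-SVP//B3LYP-D3(BJ)/def2-SVP in the gas phase, in electronic energy, between the separate, relaxed molecules of the two sides. From B3LYP-D3(BJ)/def2-SVP to PBE0-D3(BJ)/def2-SVP//B3LYP-D3(BJ)/def2-SVP the barrier, counted from the separated molecules, falls by 2.4 kcal/mol; both barriers are in electronic energy in the gas phase.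

The last level differs from the geometry's own in functional and in basis set alike. Here you meet a 25.6 kcal/mol barrier at M06-2X/def2-TZVP//B3LYP-D3(BJ)/def2-SVP in the gas phase, in electronic energy, above the separated molecules. Beside it stands a -24.8 kcal/mol reaction energy at M06-2X/def2-TZVP//B3LYP-D3(BJ)/def2-SVP in the gas phase, in electronic energy, between the separate, relaxed molecules of the two sides. From B3LYP-D3(BJ)/def2-SVP to M06-2X/def2-TZVP//B3LYP-D3(BJ)/def2-SVP the barrier, counted from the separated molecules, rises by 4.7 kcal/mol; both barriers are in electronic energy in the gas phase.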